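The forecaster could see the drawn structures and the bonds that change, and it could see no number from the calculation. The reaction as drawn is `C=CC[N:5]=[N+:2]=[N-:4].CC(=O)c1ccc([C:6]#[CH:3])cc1>>C=CC[n:5]1[n:2][n:4][cH:3][c:6]1-c1ccc(C(C)=O)cc1`. As drawn, from left to right, this step is a 1,3-dipolar cycloaddition of an azide to an alkyne. Partner A is `C=CC[N:5]=[N+:2]=[N-:4]`, which bears N2, N4 and N5, and partner B is `[CH:3]#[C:6]c1ccc(C(C)=O)cc1`, which bears C3 and C6.

What can be read off the drawing? N5 carries the allyl group, C6 carries the aryl ring with its acetyl group, and C3 carries a hydrogen. The nitrogen chain N5, N2, N4 is drawn with a formal plus on N2 and a formal minus on N4. Two bonds form, N5-C6 and N4-C3, and they close a ring of five atoms that holds all three nitrogens and both alkyne carbons. C6-C3 is drawn triple on the left and stands in that ring on the right.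

What should the step cost? The forecaster reasoned that both partners must distort before their frontier orbitals overlap well. It expected the azide to bend at N2 and the alkyne to bend its substituents out of line. The forecaster thought that the acetyl group would lower the empty orbital of the alkyne. It reasoned that this would help N4 attack C3 and would lower the barrier against an alkyne without that group. The forecaster expected the allyl group on N5 to do little electronically. The forecaster assumed a slow step on these counts, with the barrier counted from the complex of the two partners.

What should the two contacts look like? The forecaster reasoned that N4-C3 joins an unsubstituted nitrogen end to the bare alkyne carbon, so it should be the shorter contact. It expected N5-C6 to be the longer contact, between the two substituted atoms. The forecaster pictured a transition state midway along the path, since both forming bonds should still be long there and the ring should still be unfinished.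

Now the calculation. The path runs in one stage, and its saddle point has a single imaginary frequency of 450i cm-1.

How long are the two contacts at that saddle point? The optimised structure has N5-C6 at 2.23 Å at the transition state. The forecast of 2.35 Å for N5-C6 came out 0.12 Å too long, which counts as a hit. The same structure has N4-C3 at 2.13 Å. The forecast of 2.15 Å for N4-C3 came out 0.02 Å too long, which counts as a hit. The closed ring then stands with N5-C6 at 1.37 Å at the product end of the path and N4-C3 at 1.36 Å.

How high is the climb? The level is ωB97M-V/def2-TZVP//B3LYP-D3(BJ)/def2-SVP in the gas phase, the energies are given in free energy (low modes after Grimme, 1 atm) and a barrier is counted from the complex of the two partners, unless something else is named. The barrier in free energy (low modes after Grimme, 1 atm) above the complex of the two partners in the gas phase, always with the saddle point and the minima on both sides as optimised at B3LYP-D3(BJ)/def2-SVP, comes to 20.1 kcal/mol at B3LYP-D3(BJ)/def2-SVP, 23.3 kcal/mol at M06-2X/6-31G(d), 19.3 kcal/mol at PBE0-D3(BJ)/def2-SVP, 24.6 kcal/mol at ωB97X-D/6-311+G(d,p) and 23.9 kcal/mol at ωB97M-V/def2-TZVP. The blind forecast of 28.0 kcal/mol for the barrier in free energy (low modes after Grimme, 1 atm) above the complex of the two partners at ωB97M-V/def2-TZVP//B3LYP-D3(BJ)/def2-SVP in the gas phase came out 4.1 kcal/mol too high. The whole step comes with a -63.3 kcal/mol reaction energy at ωB97M-V/def2-TZVP//B3LYP-D3(BJ)/def2-SVP in the gas phase, in free energy (low modes after Grimme, 1 atm), between the minima at the two ends of the path.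

The look of the transition state remains. By bond order is meant the Wiberg bond order in the IAO basis, by charge the IAO charge, at B3LYP-D3(BJ)/def2-SVP. How far have the forming contacts come? The saddle point has a bond order of 0.25 for N5-C6 at the transition state and a bond order of 0.33 for N4-C3. The bonds of the two partners stand at a bond order of 1.47 for N5-N2, a bond order of 2.11 for N2-N4 and a bond order of 2.49 for C6-C3. The two forming bonds have made 22% of their change in bond order on average, and the structure has a synchronicity of 0.91 at the transition state. The blind forecast that the transition state would be central does not hold: this is an early transition state.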